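The reacting centres of `N[CH:7]=O.C=[CH:3][N:1](N)N>>C=[CH2:3].N[C:7](=O)[N:1](N)N` are an amide carbon that bears a hydrogen and a nitrogen that bears an ethenyl group and two amino groups. In this step, as in every member of its class, a carbon-hydrogen bond forms, a carbon-nitrogen bond forms, a carbon-hydrogen bond breaks and a carbon-nitrogen bond breaks; the members are steps that start from two molecules, all from a public data set and recomputed here. Membership goes by the changing bonds and by which of them share an atom, not by what else the molecules bear; the largest member has 9 non-hydrogen atoms. Formamide, `N[CH:7]=O`, supplies C7, which carries H7, a doubly bonded oxygen and an amino group. The partner `C=[CH:3][N:1](N)N` is a chain of three nitrogens whose central atom, N1, carries the ethenyl group through C3; each end of the chain is a plain amino group. C3 bears N1, one hydrogen and a double bond to a terminal methylene carbon. Both molecules are neutral as drawn, and neither contains a ring. The step exchanges partners between two pairs of atoms: C7-H7 breaks and C3-H7 forms, and N1-C3 breaks and N1-C7 forms. At the saddle point the reacting atoms C7, H7, C3 and N1 form a ring of four atoms. In the product ethene, `C=[CH2:3]`, C3 bears the former H7 where N1 stood. In the second product, `N[C:7](=O)[N:1](N)N`, the new N1-C7 bond joins the chain of three nitrogens to C7, which now bears N1, the oxygen and the amino group. B3LYP-D3(BJ)/def2-SVP for energies, geometries and harmonic frequencies alike, ideal gases at 298.15 K and 1 atm each; in this class two molecules meet at the saddle point, and barriers count from the separated molecules. To the electronic barrier are added the changes in zero-point energy and thermal enthalpy and the entropy term, which is minus the temperature times the change in entropy. This step's barrier is 65.7 kcal/mol in electronic energy and 78.0 kcal/mol in free energy: a correction of +12.3 kcal/mol. +14.2 kcal/mol is the entropy term by itself: where two molecules moved and turned freely, one unit does so at the saddle point, and the rest has become vibration. 60 steps counted for the class: a median correction of +11.3 kcal/mol, four in five between +8.1 kcal/mol and +12.3 kcal/mol; this step's correction lies at the upper end of that range. Adding 11.3 kcal/mol to the electronic barrier of each of these steps gave the one in free energy to within 3.2 kcal/mol in at least four cases in five: the margin to keep. On this step the rule predicts 77.0 kcal/mol, the calculation finds 78.0 kcal/mol, 1.0 kcal/mol away, inside the margin.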